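The forecaster could see the two structures, the bonds that change, the level and the medium, and it could see no number from the calculation. Reading along with it, here is the step as drawn: `CCC(C)(C)[C:6]#[CH:9].C[BH:8]C>>CCC(C)(C)/[CH:6]=[CH:9]/[B:8](C)C`.

The step drawn here, read from left to right, is a hydroboration of an alkyne by a free monomeric borane, boron and hydrogen adding to one side over four centres.

Partner A is `[CH:9]#[C:6]C(C)(C)CC`, which bears C6 and C9, and partner B is `C[BH:8]C`, which bears H8 and B8.

What the drawing gives me: C9 is the terminal alkyne carbon and still carries its own hydrogen. C6 is the internal alkyne carbon, and it is attached to a carbon bearing two methyl groups and an ethyl group. B8 carries two methyl groups and H8. Across the arrow, C9-B8 forms, C6-H8 forms and B8-H8 breaks. C9-C6 is drawn triple on the left and double on the right, with boron on C9 and the former H8 on C6.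

Now the forecast. The forecaster pictured the empty orbital on boron reaching toward the triple bond. It assumed that the tertiary alkyl group next to C6 would raise the barrier. It judged that the two methyl groups on B8 would weaken boron as a Lewis acid and raise the barrier further. It reasoned that bringing two separate molecules together would add an entropic cost on top of the electronic barrier. It guessed a figure for the free-energy barrier from these points.

The forecaster expected an early transition state. It pictured the bond from boron to C9 as only partly developed. The hydride should still sit mostly on boron and should only be starting to lean toward C6. The forecaster expected the distance from C9 to boron to lie well beyond a normal single bond. The distance from boron to H8 should be stretched only modestly from its equilibrium value. It guessed a length for each of these two.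

Time to open the calculation, and conventions come before anything else. The level is ωB97M-V/def2-TZVP//B3LYP-D3(BJ)/def2-SVP in the gas phase and the energies are given in free energy (low modes after Grimme, 1 M), unless something else is named; a barrier is counted from the separated molecules. By bond order is meant the Wiberg bond order in the IAO basis, by charge the IAO charge, at B3LYP-D3(BJ)/def2-SVP.

How high is the step? The calculation gives a barrier of 12.2 kcal/mol in free energy (low modes after Grimme, 1 M) above the separated molecules at ωB97M-V/def2-TZVP//B3LYP-D3(BJ)/def2-SVP in the gas phase. The blind forecast of 14.0 kcal/mol for the barrier in free energy (low modes after Grimme, 1 M) above the separated molecules at ωB97M-V/def2-TZVP//B3LYP-D3(BJ)/def2-SVP in the gas phase came out 1.8 kcal/mol too high, which counts as a hit. For the whole step, the computed value is a reaction energy in free energy (low modes after Grimme, 1 M) between the separate, relaxed molecules of the two sides at ωB97M-V/def2-TZVP//B3LYP-D3(BJ)/def2-SVP in the gas phase that comes to -35.5 kcal/mol.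

Where does the cost of reaching the saddle point sit, in which partner? The electronic distortion energy of partner A at B3LYP-D3(BJ)/def2-SVP in the gas phase, 6.7 kcal/mol, is smaller than that of partner B, 19.7 kcal/mol. Set against those two is an electronic interaction energy of -28.1 kcal/mol between the two distorted partners at the transition state at B3LYP-D3(BJ)/def2-SVP in the gas phase. And what happens to the charge between the partners? Partner A has given up 0.27 e of charge at the transition state, and partner B has taken up 0.27 e of charge at the transition state. On the boron atom itself, the picture is a charge of 0.21 e on B8 at the reactant end of the path and a charge of 0.02 e on B8 at the transition state.

What kind of motion crosses the saddle point? The optimised structure has a single imaginary frequency of 259i cm-1. Of the stretching of the three forming and breaking bonds in the imaginary mode, C6-H8 makes up 85%, and of the stretching of the three forming and breaking bonds in the imaginary mode, C9-B8 makes up 14%. Along the path the bonds change in one stage.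

Now the geometry, one bond at a time. The new boron-carbon bond ends with C9-B8 measuring 1.56 Å at the product end of the path, and the saddle point has C9-B8 measuring 1.77 Å at the transition state. The forecast of 1.95 Å for C9-B8 came out 0.18 Å too long.

Next, the bond that breaks. The borane starts with B8-H8 measuring 1.21 Å at the reactant end of the path, and the saddle point has B8-H8 measuring 1.24 Å at the transition state. The forecast of 1.32 Å for B8-H8 came out 0.08 Å too long, which counts as a hit.

The remaining bond ends with C6-H8 measuring 1.10 Å at the product end of the path, and the saddle point has C6-H8 measuring 1.90 Å at the transition state.

Lengths alone leave open how far each bond has come, so on to the bond orders. The bond order of C6-H8 at the transition state, 0.10, is smaller than that of C9-B8, 0.55. The saddle point also has a B8-H8 bond order of 0.79 at the transition state and a C9-C6 bond order of 2.31. As progress along the path, C9-B8 has made 49% of its change in bond order. Of the other two, B8-H8 has made 18% of its change in bond order, and C6-H8 has made 11% of its change in bond order. C9-B8 is further along than B8-H8 at the transition state. The three forming and breaking bonds have made 26% of their change in bond order on average at the transition state, and the structure carries a synchronicity of 0.56 at the transition state. The blind forecast that the transition state would be early holds: this is an early transition state.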